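What has to happen to the atoms in `CC(C)/[CH:6]=[S+:8]/[O-:1].CC(C)C[C:3]#[CH:4]>>CC(C)C[C:3]1=[CH:4][C@@H:6](C(C)C)[S:8][O:1]1`, and how high is the barrier on the way there?

Two bonds have to be made, C6-C4 and O1-C3, and no bond breaks outright. C6-S8 drops to a single bond and C4-C3 drops to a double bond. S8-O1 is drawn as a single bond on both sides of the arrow.

Now take the partners one at a time. On the left stands a chain of three atoms: C6, S8 and O1. C6 carries a hydrogen and the isopropyl group and is double-bonded to S8. S8 bears a formal plus charge, O1 bears a formal minus charge, and S8 is the sole neighbour of O1. The other partner has a terminal triple bond: C4 carries the hydrogen and C3 carries the isobutyl group. The two ends of the chain, C6 and O1, take up new neighbours, and the two carbons of the triple bond receive them. The pairing as drawn is specific: C6 bonds to C4, the carbon with the hydrogen, and O1 bonds to C3, the carbon with the isobutyl group.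

Follow the atoms round the product: O1 is bonded to C3, C3 is double-bonded to C4, C4 is bonded to C6, C6 is bonded to S8, and S8 is bonded to O1. That closes a five-membered ring, with the isobutyl group on C3 and the isopropyl group on C6. The formal charges on S8 and O1 are gone in the product as drawn. C6 now has four different neighbours, namely the hydrogen, the isopropyl group, C4 and S8, and the product is drawn with one configuration at that centre.

Both new bonds belong to the same step, and at the saddle point the reacting atoms form a ring of five atoms. How high does that saddle point stand?

Energies are electronic, at B3LYP-D3(BJ)/def2-SVP; the barrier is counted from the complex of the two partners; each number in a solvent rests on single points at the gas-phase geometries and is set against the gas phase; 0.5 kcal/mol or less counts as about the same. The calculation finds a barrier of 18.7 kcal/mol in the gas phase for this step. In the conductor-like model acetonitrile raises the barrier by 1.0 kcal/mol and toluene raises it by 0.6 kcal/mol. In SMD acetonitrile raises the barrier by 0.5 kcal/mol and toluene leaves it unchanged to the tenth of a kcal/mol: both count as about the same as in the gas phase. Between the conductor-like model and SMD the barrier differs most for toluene: by 0.6 kcal/mol, SMD's being the lower. By charge is meant the IAO charge. The labelled atoms are C6, S8 and O1 of the three-atom chain and C3 and C4 of the triple bond: C6-C4 and O1-C3 form, C6-S8 drops to a single bond, C4-C3 drops to a double bond, and S8-O1 is drawn single on both sides. Signs aside, the labelled atoms bear 0.32 e less charge at the transition state than at the reactant end of the path. Of every 100 steps computed alike whose labelled atoms bear over 0.10 e less charge, signs aside, at the transition state, acetonitrile in the conductor-like model lowers the barrier in 31, leaves it about the same in 35 and raises it in 34: this step is one of the 34 with the higher barrier; in SMD acetonitrile leaves this step's barrier about the same.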